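Student: How close can somebody come to the transition state of this fragmentation when only the drawn structures are at hand?

Let us begin with what the forecaster could see, and what was hidden. It had the two reactants, the three products, the list of bonds that change, and the method that the calculation was going to use. It saw no energy, no length and no bond order. The whole reaction is `C[CH2:10][CH:6](C)[NH2:2].[H]/[N:1]=[N:3]\[NH2:4]>>[H]/[N:2]=[CH:6]/C.C[CH3:10].[H]/[N:1]=[NH+:3]\[NH-:4]`. To keep the names straight, partner A is `[H]/[N:1]=[N:3]\[NH2:4]`, which bears N1, N3, N4 and H4, and partner B is `C[CH2:10][CH:6](C)[NH2:2]`, which bears N2, H2, C6 and C10.

Read the drawing slowly. H2 leaves the amine nitrogen, so N2-H2 breaks, and H2-N3 forms at the middle nitrogen of the other molecule. C6-C10 breaks, which sets an ethyl group free from the carbon that carried the amine. That ethyl carbon takes up H4, so C10-H4 forms while N4-H4 breaks. What remains is the imine `[H]/N=C/C`, ethane `CC`, and `[H]/[N:1]=[NH+:3]\[NH-:4]`, drawn with a positive formal charge on N3 and a negative one on N4.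

Now the reasoning from the structures alone. The forecaster reasoned that cutting a bond between two saturated carbons is costly in itself. It thought that the leaving ethyl group has no means of carrying charge, so that H4 would have to arrive with the cleavage. In the forecaster's view the terminal nitrogen gives up its hydrogen unwillingly, and the charge separation in the product should raise the exit side. It reasoned that five bonds reorganising in a single cyclic arrangement would add to the cost. On all this it expected a very high barrier. The forecaster judged the carbon-carbon cleavage and the making of the charge-separated product to be the hard events. It expected a saddle point lying close to the products, with H2 already near N3 and the bond from N4 to H4 clearly stretched.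

Then to the calculated structure, starting with the hydrogen that travels from N2. The optimised saddle point has N2-H2 at 1.06 Å at the transition state, against N2-H2 at 1.02 Å at the reactant end of the path. Its new contact stands with H2-N3 at 1.76 Å at the transition state. On that distance, the forecast of 1.30 Å for H2-N3 was 0.46 Å too short.

The other hydrogen is H4. It lies between its two partners, with N4-H4 at 1.38 Å and C10-H4 at 1.38 Å. The forecast of 1.25 Å for N4-H4 was 0.13 Å too short, which counts as a hit. The carbon-carbon bond is found with C6-C10 at 2.35 Å, where it began with C6-C10 at 1.54 Å at the reactant end of the path. The motion across the saddle point has a single imaginary frequency of 1553i cm-1; of the stretching of the several forming and breaking bonds in the imaginary mode, N4-H4 makes up 51%, and of the stretching of the several forming and breaking bonds in the imaginary mode, C10-H4 makes up 48%.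

How far has each bond come? A word on the measure: charges are IAO charges and bond orders are Wiberg bond orders in the IAO basis, at B3LYP-D3(BJ)/def2-SVP. By that measure C6-C10 has covered 72% of the way to its product bond order at the transition state, and N4-H4 has covered 54% of the way to its product bond order. For the pair around H2, H2-N3 has covered 16% of the way to its product bond order and N2-H2 has covered 20% of the way to its product bond order. Over the whole set, on average the several forming and breaking bonds stand at 42% of their change in bond order. Where the saddle point lies on the way: the blind forecast that the transition state would be late does not hold: the transition state is central.

What is left is the height. As the convention, the level is ωB97M-V/def2-TZVP//B3LYP-D3(BJ)/def2-SVP in the gas phase and the energies are given in electronic energy, unless something else is named; a barrier is counted from the complex of the two partners. The two ends of the path are separated by a reaction energy of 21.2 kcal/mol in electronic energy between the minima at the two ends of the path at ωB97M-V/def2-TZVP//B3LYP-D3(BJ)/def2-SVP in the gas phase. For the climb itself the calculation finds a barrier of 71.7 kcal/mol in electronic energy above the complex of the two partners at ωB97M-V/def2-TZVP//B3LYP-D3(BJ)/def2-SVP in the gas phase. Against this number, the blind forecast of 75.0 kcal/mol for the barrier in electronic energy above the complex of the two partners at ωB97M-V/def2-TZVP//B3LYP-D3(BJ)/def2-SVP in the gas phase was 3.3 kcal/mol too high.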